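On the board we have `c1ccccc1-c1nc2c([CH:4]=[CH2:1])cnn2c(c1)NCc1cnccc1.[CH2:7][N:6](C)C>>c1ccc(cc1)-c1nc2n(ncc2[CH:4][CH2:1][CH2:7][N:6](C)C)c(c1)NCc1cccnc1`. The forecaster thought that the radical at C7 would be strongly nucleophilic and its singly occupied orbital fairly high in energy because the nitrogen lone pair would donate into that orbital. As drawn, the step is an attack of a carbon radical on the unsubstituted end of a vinyl arene. The forecaster reasoned that the unpaired electron would be left on C4 and would spread into the fused ring system. It judged the ring system to be electron-poor and rich in nitrogen. It assumed that the amino substituent would add some donation. The forecaster expected charge to flow from the radical into the conjugated alkene. The forecaster concluded that the stabilisation at C4 and the conversion of a pi bond into a sigma bond would make the step exothermic.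

From this the forecaster expected an early transition state with only slight pyramidalisation at C7. It pictured C1-C7 as long there. The forecaster assumed that the electronic part of the barrier would be small for an addition of this kind. The entropy lost when two species become one should dominate the free energy barrier. Soft low modes in the transition state should offset part of that cost. The forecaster judged the C1-C7 distance from what it assumed for early additions of carbon radicals to activated alkenes.

Now we leave the forecast and turn to the calculation. For the numbers, the measure is gas-phase free energy (298 K, 1 atm, low modes after Grimme), from the separate molecules. Both energies and geometries stem from OrbMol v2, which is a neural network potential.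

What is the barrier, then? The calculation arrives at a 16.3 kcal/mol barrier. The blind guess of 12.0 kcal/mol for the barrier lay 4.3 kcal/mol too low. For the balance of the whole step, we write down a reaction energy that comes to -8.4 kcal/mol between the separate, relaxed molecules of the two sides. The barrier rests on a single starting conformer.

Now the geometry, which we set out in three columns. As drawn, C1-C7 forms and C1-C4 becomes a single bond, while N6-C7 is a single bond on both sides. The left column holds C1-C4 measuring 1.33 Å at the start of the path and N6-C7 measuring 1.38 Å at the path's start. The right column holds C1-C4 measuring 1.49 Å at the path's end, N6-C7 measuring 1.45 Å at the end of the path and C1-C7 measuring 1.55 Å in the path's last minimum. The middle column holds C1-C4 measuring 1.36 Å in the transition structure and N6-C7 measuring 1.38 Å at the transition state. The new bond stands in that column with C1-C7 measuring 2.30 Å at the saddle. The forecast of 2.35 Å for C1-C7 was 0.05 Å too long. The potential aims to copy ωB97M-V/def2-TZVPD. A shift fitted to DFT on related steps raised the energy of the separated reactants by four tenths of a kcal/mol.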